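In `Fc1ccc(/[CH:1]=[CH:9]/[CH2:5][B:6]2OCCO2)cc1>>Fc1ccc([C@H:1]([CH:9]=[CH2:5])[B:6]2OCCO2)cc1`, the bond to be made is B6-C1 and the bond to be broken is B6-C5. As drawn, from left to right, this step is a 1,3-borotropic shift of an allylboron compound.

What is the starting molecule? A chain of three carbons, C1, C9 and C5, runs from an aromatic ring to boron. C1 carries one hydrogen and the para-fluorophenyl group, C9 carries one hydrogen, and C5 is a methylene carbon bonded to B6. The double bond of the chain is C9-C1, drawn trans: the aromatic ring on C1 and C5 on C9 stand on opposite sides of it.

What surrounds boron? B6 has three bonds, two to oxygen and one to C5. A two-carbon bridge links the two oxygens, so boron lies in a five-membered ring of boron, two oxygens and two carbons. No atom of the molecule is drawn with a formal charge.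

Which bonds change besides the two at boron? C5-C9 rises to a double bond, and C9-C1 drops to a single bond.

What is new in the product, `[CH2:5]=[CH:9][C@H:1]([B:6]1OCCO1)c1ccc(F)cc1`? C1 now bears four different groups: hydrogen, the para-fluorophenyl group, B6 and C9. It is drawn as a stereocentre with one defined configuration, and the reactant has no such centre. C5 is now a methylene end of a terminal vinyl group, bonded to C9 alone.

What stays untouched as drawn? The five-membered ring at boron, the aromatic ring and its fluorine all appear on both sides of the arrow with their bonds unchanged.

Electronic energies in the gas phase, barriers from the reactant at its lowest located minimum; both levels on geometries from B3LYP-D3(BJ)/def2-SVP. -1.6 kcal/mol: by so much this step's barrier moves from B3LYP-D3(BJ)/def2-SVP, 42.1 kcal/mol, to ωB97M-V/def2-TZVP, 40.5 kcal/mol. The 49 steps of its class computed alike show -1.6 kcal/mol in the median for that change, eight of ten between -2.9 kcal/mol and -0.7 kcal/mol: this step lies inside that span. Add the class's median to a barrier at B3LYP-D3(BJ)/def2-SVP: in eight of ten or more of these steps the sum lay within 1.3 kcal/mol of the barrier at ωB97M-V/def2-TZVP; on a next step of the class allow for as much. On this step itself 42.1 kcal/mol with the median added gives 40.5 kcal/mol, 0.0 kcal/mol from the 40.5 kcal/mol at ωB97M-V/def2-TZVP: within that allowance; taken as it is, the barrier at B3LYP-D3(BJ)/def2-SVP misses that at ωB97M-V/def2-TZVP by 1.6 kcal/mol; this step is one of the 49 steps counted.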